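`FC(F)(F)[C:2]1=[N:3][C@H:6](F)[CH2:5]1`

What does it cost to cut C5-C6, the one bond that breaks in this step? The step as drawn is `FC(F)(F)[C:2]1=[N:3][C@H:6](F)[CH2:5]1>>FC(F)(F)[C:2](=[CH2:5])/[N:3]=[CH:6]\F`. The step drawn here, read from left to right, is a four-electron ring opening of a 1-azetine.

Begin with the left side. A four-membered ring runs through C2, N3, C6 and C5, with a double bond between C2 and N3. C2 carries the trifluoromethyl group, C6 carries a fluorine atom and a hydrogen, and C5 is a methylene carbon. On the right the ring has opened into an open chain. C5-C6 breaks, and no new bond forms between separate atoms. C5-C2 rises to a double bond, N3-C6 rises to a double bond, and C2-N3 drops to a single bond. That leaves several things to establish. How far has C5-C6 stretched at the saddle point? Do the other three bonds shift in the same stretch of the path, or in a separate one? Does charge gather at either end of the breaking bond?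

By bond order is meant the Wiberg bond order in the IAO basis, by charge the IAO charge, at B3LYP-D3(BJ)/def2-SVP. The optimised structures have C5-C6 at 1.56 Å at the reactant end of the path and C5-C6 at 2.12 Å at the transition state. Is that structure a true saddle point? It has a single imaginary frequency of 738i cm-1. How far has the breaking bond gone in electronic terms? C5-C6 stands at 48% of its change in bond order at the transition state, with a bond order of 0.54 for C5-C6. And the other three bonds? The same structure has a bond order of 1.34 for C5-C2, a bond order of 1.32 for N3-C6 and a bond order of 1.51 for C2-N3. Along the path the bonds change in one stage, and the saddle point is central.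

What of the charges at the two ends of the breaking bond? The methylene end has -0.31 e on C5 at the reactant end of the path and -0.35 e on C5 at the transition state. The fluorinated end has 0.30 e on C6 at the reactant end of the path and 0.33 e on C6 at the transition state.

Now for the cost asked about at the start. Barriers are counted from the reactant at its lowest located minimum; unless something else is named they are given in free energy (harmonic, 1 atm), in the gas phase, at ωB97M-V/def2-TZVP//B3LYP-D3(BJ)/def2-SVP. Can one functional be trusted with this figure? With the saddle point and the minima on both sides kept as optimised at B3LYP-D3(BJ)/def2-SVP, the barrier in free energy (harmonic, 1 atm) above the reactant at its lowest located minimum in the gas phase comes to 38.8 kcal/mol at B3LYP-D3(BJ)/def2-SVP, 41.9 kcal/mol at PBE0-D3(BJ)/def2-SVP, 43.8 kcal/mol at ωB97X-D/6-311+G(d,p), 43.3 kcal/mol at ωB97X-D/def2-TZVP and 42.1 kcal/mol at ωB97M-V/def2-TZVP. Does a polar continuum alter the picture? In one model, going from the gas phase to a conductor-like polarizable continuum model of acetonitrile at B3LYP-D3(BJ)/def2-SVP, in electronic energy, moves the barrier, counted from the reactant at its lowest located minimum, by 0.9 kcal/mol, which counts as about the same. In the other, going from the gas phase to the SMD (solvation model based on density) continuum model of acetonitrile at B3LYP-D3(BJ)/def2-SVP, in electronic energy, raises the barrier, counted from the reactant at its lowest located minimum, by 2.2 kcal/mol. And where does the step end? The open chain stands at a reaction energy in free energy (harmonic, 1 atm) between the separate, relaxed molecules of the two sides at ωB97M-V/def2-TZVP//B3LYP-D3(BJ)/def2-SVP in the gas phase that comes to -9.3 kcal/mol.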